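`[CH:2]#[N+:3][NH-:7].CC/[CH:9]=[CH:4]\C`

Two bonds have to be made: C2-C4 forms and N7-C9 forms. None is broken outright. I start from `[CH:2]#[N+:3][NH-:7]` and `CC/[CH:9]=[CH:4]\C`. C2 and N7 are the two ends of the three-atom chain, with N3 between them. C4 and C9 are the two carbons of the alkene. Each end of the chain takes one alkene carbon, so a ring closes. I write the product as `CC[C@H:9]1[NH:7][N:3]=[CH:2][C@H:4]1C`. Reading it against the reactants, C2-N3 drops to a double bond and C4-C9 drops to a single bond. C4 bears a methyl group and C9 an ethyl group, and both stay where they are. At the saddle point the reacting atoms form a ring of five atoms: C2, N3, N7, C9 and C4.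

Now I need energies, and I fix the convention before anything else: unless something else is named, an energy here is an electronic energy at B3LYP-D3(BJ)/def2-SVP in the gas phase, and a barrier is counted from the separated molecules. The saddle point and the minima on both sides were optimised at B3LYP-D3(BJ)/def2-SVP. Every other level is a single point on those geometries.

How high is the barrier at the geometry's own level? What do the other levels give for this same saddle point? I go through them by name. In the calculation, the barrier in electronic energy above the separated molecules in the gas phase, always with the saddle point and the minima on both sides as optimised at B3LYP-D3(BJ)/def2-SVP, comes to 6.2 kcal/mol at B3LYP-D3(BJ)/def2-SVP, 12.5 kcal/mol at B3LYP/def2-SVP, 4.9 kcal/mol at B3LYP-D3(BJ)/6-31G(d), 5.9 kcal/mol at PBE0-D3(BJ)/def2-SVP, 9.6 kcal/mol at ωB97M-V/def2-TZVP and 11.2 kcal/mol at ωB97X-D/def2-TZVP.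

Next question: what does each level give for the reaction energy? The geometry's own level yields a reaction energy of -62.6 kcal/mol in electronic energy between the separate, relaxed molecules of the two sides at B3LYP-D3(BJ)/def2-SVP in the gas phase. The other basis set comes with a reaction energy of -64.4 kcal/mol in electronic energy between the separate, relaxed molecules of the two sides at B3LYP-D3(BJ)/6-31G(d)//B3LYP-D3(BJ)/def2-SVP in the gas phase. The next one by name has a reaction energy of -71.5 kcal/mol in electronic energy between the separate, relaxed molecules of the two sides at PBE0-D3(BJ)/def2-SVP//B3LYP-D3(BJ)/def2-SVP in the gas phase.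

What is the share of the dispersion term in the barrier? Computed, at B3LYP-D3(BJ)/def2-SVP, in electronic energy, the D3(BJ) dispersion term lowers the barrier, counted from the separated molecules, by 6.4 kcal/mol.

Now the shifts, same order of levels. I take the other basis set. Set against B3LYP-D3(BJ)/def2-SVP, B3LYP-D3(BJ)/6-31G(d)//B3LYP-D3(BJ)/def2-SVP lowers the barrier, counted from the separated molecules, by 1.2 kcal/mol, both in electronic energy in the gas phase. I move on to the next name. Set against B3LYP-D3(BJ)/def2-SVP, PBE0-D3(BJ)/def2-SVP//B3LYP-D3(BJ)/def2-SVP moves the barrier, counted from the separated molecules, by 0.2 kcal/mol, which counts as about the same, both in electronic energy in the gas phase. Two levels are left. Set against B3LYP-D3(BJ)/def2-SVP, ωB97M-V/def2-TZVP//B3LYP-D3(BJ)/def2-SVP raises the barrier, counted from the separated molecules, by 3.5 kcal/mol, both in electronic energy in the gas phase. And for the remaining level, set against B3LYP-D3(BJ)/def2-SVP, ωB97X-D/def2-TZVP//B3LYP-D3(BJ)/def2-SVP raises the barrier, counted from the separated molecules, by 5.0 kcal/mol, both in electronic energy in the gas phase.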